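`C[C:9]#[N+:8][CH2-:6].COC[C:2]1=[CH:7]CCC1`

Both reactions start from the same alkene, `COC[C:2]1=[CH:7]CCC1`, a five-membered ring with a double bond between C2 and C7 and a methoxymethyl group on C2. Both also use a chain of three atoms, C9, N8 and C6, in which C9 is triply bonded to N8, N8 bears the formal positive charge, and C6 is a methylene end with the formal negative charge. The reaction of the methyl member is drawn as `C[C:9]#[N+:8][CH2-:6].COC[C:2]1=[CH:7]CCC1>>COC[C@:2]12CCC[C@H:7]1[CH2:6][N:8]=[C:9]2C`. Two bonds form in it, C9-C2 and C6-C7, while C2-C7 drops to a single bond and C9-N8 drops to a double bond. The product, `COC[C@]12CCC[C@H]1CN=C2C`, holds two five-membered rings that share one bond.

One thing differs: the group on C9, hydrogen in `[CH:9]#[N+:8][CH2-:6]` and methyl in `C[C:9]#[N+:8][CH2-:6]`. This group stands directly on a reacting atom, as C9 is one end of the new bond C9-C2. C6, at the other end of the chain, is separated from C9 by N8. What does this one exchange do to the barrier? What happens at C9 itself, and does anything reach C6 across N8? Where does the step end in each member?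

Here the level is ωB97M-V/def2-TZVP//B3LYP-D3(BJ)/def2-SVP in the gas phase, energies are told in electronic energy and a barrier is measured from the separated molecules, save where something else is named. From the hydrogen member to the methyl member the barrier in electronic energy above the separated molecules at ωB97M-V/def2-TZVP//B3LYP-D3(BJ)/def2-SVP in the gas phase goes down by 1.6 kcal/mol, from 8.3 kcal/mol to 6.7 kcal/mol.

The next place to look is the transition state of each member. Charges are IAO charges and bond orders are Wiberg bond orders in the IAO basis, at B3LYP-D3(BJ)/def2-SVP. The group sits on C9. The bond to ask about is C9-C2, and then C6-C7. Has either of them come further than the other? C6-C7 and C9-C2 are about equally far along at the transition state of the hydrogen member, and at the transition state of the methyl member, C6-C7 and C9-C2 are about equally far along. On the path as a whole, the transition state is early in both members. Other quantities come next. The two members are about the same in the mean share of their change in bond order that the two forming bonds have made, the charge on C2, the charge on C7 and the synchronicity, all at the transition state.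

The chain of three atoms remains, beginning at the atom that bears the group. The charge on C9 at the transition state of the hydrogen member, -0.13 e, is more negative than that at the transition state of the methyl member, 0.05 e. At the other end of the chain, the charge on C6 at the transition state of the hydrogen member, -0.22 e, is more positive than that at the transition state of the methyl member, -0.25 e.

And where does the step end? The reaction energy in electronic energy between the separate, relaxed molecules of the two sides at ωB97M-V/def2-TZVP//B3LYP-D3(BJ)/def2-SVP in the gas phase for the methyl member, -78.8 kcal/mol, is lower than that for the hydrogen member, -77.2 kcal/mol. A second pair of barriers stands beside the first: the barrier in electronic energy above the separated molecules at B3LYP-D3(BJ)/def2-SVP in the gas phase for the hydrogen member, 5.2 kcal/mol, is higher than that for the methyl member, 3.4 kcal/mol.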